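`CC(C)C[N+:9]#[C-:11].Cl[c:10]1[n:1][n:8][c:2](Cl)[n:4][n:6]1`

Two bonds have to be made in this step, C11-C10 and C11-C2: `CC(C)C[N+:9]#[C-:11].Cl[c:10]1[n:1][n:8][c:2](Cl)[n:4][n:6]1>>CC(C)C[N:9]=[C:11]1[C@@:10]2(Cl)[N:1]=[N:8][C@:2]1(Cl)[N:4]=[N:6]2`. Both start from one atom, the terminal carbon C11 of the isocyanide, and they end on the two ring carbons that carry chlorine, C10 and C2. The step drawn here, read from left to right, is a [4+1] cycloaddition of an isocyanide to a 1,2,4,5-tetrazine.

No ring bond is lost in the drawing: all six atoms of the tetrazine stay linked to one another. C10 and C2 sit opposite one another in that ring, with N1 and N8 on one side and N4 and N6 on the other. In the drawn product, N8-N1 and N6-N4 are double bonds, while C10-N1, C10-N6, C2-N8 and N4-C2 are single bonds. C11-N9, triple in the isocyanide, is a double bond in the product. C10 and C2 each keep their chlorine and gain C11 as a fourth neighbour, so C11 bridges the ring.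

Three things stay open from the drawing: the height of the barrier, the place of the transition state, and the order in which the two new bonds change. The terms for all that come first. Unless the sentence names something else, read every energy as electronic energy at B3LYP-D3(BJ)/def2-SVP in the gas phase and every barrier as measured from the complex of the two partners. Charges are IAO charges and bond orders are Wiberg bond orders in the IAO basis.

On the path, the atoms to look at are C11, C10 and C2. 2% into the stretch of the path in which the bonds change, the electronic energy at B3LYP-D3(BJ)/def2-SVP in the gas phase stands at 6.2 kcal/mol above the complex of the two partners; C11-C10 is 2.60 Å long (bond order 0.06), C11-C2 is 2.60 Å long (0.06).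

How high is the barrier? The calculation finds a barrier that comes to 18.3 kcal/mol above the complex of the two partners, in electronic energy at B3LYP-D3(BJ)/def2-SVP in the gas phase. Beside it stands a barrier that comes to 19.5 kcal/mol above the complex of the two partners, in electronic energy at ωB97M-V/def2-TZVP//B3LYP-D3(BJ)/def2-SVP in the gas phase.

Where does the transition state lie? 36% of the stretch of the path in which the bonds change lies before the transition state. Judged by how far the bond changes have come at the transition state, 45% on average (under 40% early, over 60% late), the transition state is central; the per cent of the stretch says where it lies on the way, which is another measure. What do C11-C10 and C11-C2 look like at the transition state? 36% into the stretch of the path in which the bonds change, the electronic energy at B3LYP-D3(BJ)/def2-SVP in the gas phase stands at 18.3 kcal/mol above the complex of the two partners; C11-C10 is 2.01 Å long (bond order 0.39), C11-C2 is 2.02 Å long (0.38).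

Do C11-C10 and C11-C2 change together or one after the other? Along the path C11-C10 and C11-C2 change together. C11-C10 and C11-C2 are about equally far along at the transition state. In the calculation, C11-C10 has made half of its change by 38% of the stretch of the path in which the bonds change, and C11-C2 has made half of its change by 39% of that stretch. Along the path the bonds change in one stage.

The pair to look at next is C11-C10 and C11-C2. 75% into the stretch of the path in which the bonds change, the electronic energy at B3LYP-D3(BJ)/def2-SVP in the gas phase stands at 10.7 kcal/mol above the complex of the two partners; C11-C10 is 1.65 Å long (bond order 0.73), C11-C2 is 1.64 Å long (0.73). The point at 75% of that stretch is not the path's end: its energy stands 6.9 kcal/mol above the minimum at the product end of the path. The step has a reaction energy that comes to 3.8 kcal/mol between the minima at the two ends of the path, in electronic energy at B3LYP-D3(BJ)/def2-SVP in the gas phase.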